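In `C/[CH:9]=[CH:1]/N.[H]/[N:2]=[CH:5]\N>>C[CH:9]1[CH:5](N)[NH:2][CH:1]1N`, the bonds to be made are C9-C5 and C1-N2, while C1-C9 and C5-N2 each drop to a single bond. The bonds that change in this step: a carbon-carbon bond forms, a carbon-nitrogen bond forms, a carbon-carbon double bond becomes a single bond and a carbon-nitrogen double bond becomes a single bond; the members of its class, steps that start from two molecules, drawn from a public data set and recomputed here, share this pattern. Of a structure only the changing bonds, and which of them have an atom in common, decide on membership; 10 non-hydrogen atoms is the largest member's size. One molecule, `C/[CH:9]=[CH:1]/N`, is an alkene with a chain of three carbons, drawn trans. Its double bond joins C9, which carries a methyl group and one hydrogen, to C1, which carries an amino group and one hydrogen. The other molecule, `[H]/[N:2]=[CH:5]\N`, has a double bond between N2, which carries one hydrogen, and C5, which carries an amino group and one hydrogen. As drawn, the hydrogen on N2 and the amino group on C5 lie on the same side of that double bond. Each new bond links an atom of the alkene to an atom of the other molecule: C9 to the carbon C5, and C1 to the nitrogen N2. The product `C[CH:9]1[CH:5](N)[NH:2][CH:1]1N` has a new four-membered ring of C9, C5, N2 and C1, in which C1 and C5 each bear an amino group and are both bonded to N2, N2 bears one hydrogen, and C9 bears the methyl group. On geometries from B3LYP-D3(BJ)/def2-SVP throughout: electronic energies in the gas phase, with barriers from the separated molecules. This step's barrier is 49.7 kcal/mol at B3LYP-D3(BJ)/def2-SVP and 53.3 kcal/mol at ωB97M-V/def2-TZVP: it moves by +3.6 kcal/mol. For that change the class's median is +2.7 kcal/mol over 85 steps computed alike; eight of ten lie between +1.2 kcal/mol and +4.6 kcal/mol; this step lies inside that span. What carries over to a next step computed alike is the barrier at B3LYP-D3(BJ)/def2-SVP plus the class's median, with an allowance of 1.9 kcal/mol, as an estimate of the barrier at ωB97M-V/def2-TZVP: in the class itself that held for eight of ten or more of the steps. Taken as it is, this step's barrier at B3LYP-D3(BJ)/def2-SVP misses the one at ωB97M-V/def2-TZVP by 3.6 kcal/mol; with the median added the sum reads 52.4 kcal/mol and misses by 0.9 kcal/mol: within the allowance. The 85 steps counted include this step.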